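Which groups sit on the reacting atoms? In `C[CH:1]=[CH2:9].[H]/N=[CH:7]/[O:2]C>>[H]/N=[CH:7]/[CH:1](C)[CH2:9][O:2]C`, C1 bears a methyl group and a hydrogen, C9 is a methylene end, C7 bears a hydrogen and a double bond to a nitrogen that carries a hydrogen of its own, and O2 bears a methyl group. A class here gathers steps in which the same bonds change; in this step a carbon-carbon bond forms, a carbon-oxygen bond forms, a carbon-oxygen bond breaks and a carbon-carbon double bond becomes a single bond; its fellow members are steps that start from two molecules, from a public data set, recomputed here. For the class it counts which bonds change and which of them share an atom, nothing else in the molecules; no member has more than 10 non-hydrogen atoms.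

What are the two molecules? The alkene `[CH2:9]=[CH:1]C` is propene, with its double bond between the inner carbon C1 and the terminal carbon C9. The partner `[H]/N=[CH:7]/[O:2]C` is methyl formimidate: one carbon, C7, holds the imine nitrogen and the methoxy oxygen O2.

Which bonds change, and between which atoms? C7-O2 breaks, and the methoxy group parts from C7. C7-C1 forms and O2-C9 forms, each alkene carbon taking one new partner from the imidate. C1-C9 drops to a single bond.

What do the reacting atoms make at the saddle point? There C7, C1, C9 and O2, in that order, form a ring of four atoms.

What is new in the product `[H]/N=[CH:7]/[CH:1](C)[CH2:9][O:2]C`? C1 is now a saturated carbon bearing the imine carbon C7, and C9 is a methylene bearing the methoxy group as an ether.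

B3LYP-D3(BJ)/def2-SVP for energies, geometries and harmonic frequencies alike, ideal gases at 298.15 K and 1 atm each; in this class two molecules meet at the saddle point, and barriers count from the separated molecules. Zero-point energy, thermal enthalpy and entropy all change on the way up; the first two changes, and minus the temperature times the third, make the electronic barrier a free energy of activation. This step's barrier is 62.9 kcal/mol in electronic energy and 74.8 kcal/mol in free energy: a correction of +11.9 kcal/mol. +12.5 kcal/mol is the entropy term by itself: where two molecules moved and turned freely, one unit does so at the saddle point, and the rest has become vibration.

In the 170 steps counted for this class the median correction is +12.6 kcal/mol, four in five from +9.8 kcal/mol to +14.2 kcal/mol; this step's correction lies inside that range. With only the electronic barrier of a further step in hand: add 12.6 kcal/mol, keep 2.8 kcal/mol as margin; at least four of five counted steps lay inside. For this step the sum is 75.5 kcal/mol, the computed barrier 74.8 kcal/mol: a gap of 0.7 kcal/mol, inside the margin.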